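Which bonds have to be made and which broken in `C[C:1]1(C)[CH:7]=[C:8](c2cccc(Cl)c2)[CH:4]=[CH:5][S:2]1>>C[C:1](C)=[CH:7]/[C:8](c1cccc(Cl)c1)=[CH:4]\[CH:5]=[S:2]`? Reading the two structures side by side, S2-C1 breaks, and no new bond forms between atoms that were apart.

What becomes of the other bonds of the ring? As drawn, the ring holds six atoms: S2, C1, C7, C8, C4 and C5. C1 carries two methyl groups, and C8 carries the meta-chlorophenyl group; these substituents stay on their carbons in the open chain. C1-C7, C8-C4 and S2-C5 each rise to a double bond, and C7-C8 and C4-C5 each drop to a single bond.

As drawn, from left to right, this step is a six-electron ring opening of a 2H-thiopyran, in which the bond from sulfur to the saturated ring carbon breaks, to an open-chain thiocarbonyl compound with a cis middle double bond.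

Where do the structures come from? The saddle point and the minima on both sides were optimised at B3LYP-D3(BJ)/def2-SVP, and each other level named below is a single point on those geometries. The setting, unless another is named: electronic energy, B3LYP-D3(BJ)/def2-SVP, the gas phase; a barrier is measured from the reactant at its lowest located minimum. Two questions are now open. How high is the barrier at each level on these same structures? And how far does each number stand from the one at the geometry's own level?

Take the barrier first. For the level that supplied the structures, the ring opening faces a barrier in electronic energy above the reactant at its lowest located minimum at B3LYP-D3(BJ)/def2-SVP in the gas phase that comes to 21.4 kcal/mol. The first single point brings a barrier in electronic energy above the reactant at its lowest located minimum at B3LYP/6-31G(d)//B3LYP-D3(BJ)/def2-SVP in the gas phase that comes to 20.7 kcal/mol. The second has a barrier in electronic energy above the reactant at its lowest located minimum at PBE0-D3(BJ)/def2-TZVP//B3LYP-D3(BJ)/def2-SVP in the gas phase that comes to 26.4 kcal/mol. The third yields a barrier in electronic energy above the reactant at its lowest located minimum at ωB97X-D/6-311+G(d,p)//B3LYP-D3(BJ)/def2-SVP in the gas phase that comes to 27.4 kcal/mol.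

What separates the two ends of the path, the ring and the open chain? The geometry's own level assigns this step a reaction energy in electronic energy between the reactant and the product, each at its lowest located minimum at B3LYP-D3(BJ)/def2-SVP in the gas phase that comes to 14.5 kcal/mol. The first single point brings a reaction energy in electronic energy between the reactant and the product, each at its lowest located minimum at B3LYP/6-31G(d)//B3LYP-D3(BJ)/def2-SVP in the gas phase that comes to 11.7 kcal/mol. The second has a reaction energy in electronic energy between the reactant and the product, each at its lowest located minimum at PBE0-D3(BJ)/def2-TZVP//B3LYP-D3(BJ)/def2-SVP in the gas phase that comes to 19.9 kcal/mol. The third yields a reaction energy in electronic energy between the reactant and the product, each at its lowest located minimum at ωB97X-D/6-311+G(d,p)//B3LYP-D3(BJ)/def2-SVP in the gas phase that comes to 17.8 kcal/mol.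

That leaves the distance of each barrier from the one on which the structures rest, taken in the same order of levels. In electronic energy in the gas phase, the change from B3LYP-D3(BJ)/def2-SVP to B3LYP/6-31G(d)//B3LYP-D3(BJ)/def2-SVP moves the barrier, counted from the reactant at its lowest located minimum, by 0.7 kcal/mol, which counts as about the same. For the second single point, in electronic energy in the gas phase, the change from B3LYP-D3(BJ)/def2-SVP to PBE0-D3(BJ)/def2-TZVP//B3LYP-D3(BJ)/def2-SVP raises the barrier, counted from the reactant at its lowest located minimum, by 5.0 kcal/mol. For the third, in electronic energy in the gas phase, the change from B3LYP-D3(BJ)/def2-SVP to ωB97X-D/6-311+G(d,p)//B3LYP-D3(BJ)/def2-SVP raises the barrier, counted from the reactant at its lowest located minimum, by 6.0 kcal/mol.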